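`C1CC[C:5]2(C1)[O:7][O:1][O:8][CH2:3]2`

The bonds that have to break are C3-C5 and O1-O7 in `C1CC[C:5]2(C1)[O:7][O:1][O:8][CH2:3]2>>[O+:8]([O-:1])=[CH2:3].C1CC[C:5](=[O:7])C1`. The step drawn here, read from left to right, is a cycloreversion of a primary ozonide to a carbonyl oxide and a carbonyl compound. The reactant `C1CC[C:5]2(C1)[CH2:3][O:8][O:1][O:7]2` is a five-membered ring of two carbons and three oxygens in a row, running C5, O7, O1, O8, C3. C3 is a methylene carbon with two hydrogens. C5 bears no hydrogen: it is a spiro carbon, shared with a cyclopentane ring, and its four bonds go to O7, C3 and two carbons of that ring. With both bonds gone, the five-membered ring comes apart into two molecules. C3-O8 rises to a double bond, and O8 bears the positive charge and O1 the negative one: this is the carbonyl oxide. O7-C5 rises to a double bond, and the other product is cyclopentanone. The geometries come from B3LYP-D3(BJ)/def2-SVP; the barriers, electronic energies in the gas phase, count from the reactant at its lowest located minimum. At B3LYP/def2-SVP this step's barrier is 19.7 kcal/mol, at B3LYP-D3(BJ)/def2-SVP 19.3 kcal/mol: a move by -0.4 kcal/mol. Over 31 steps of the class, computed alike, that change has a median of -0.3 kcal/mol; its middle eight tenths run from -0.8 kcal/mol to +0.1 kcal/mol: this step lies inside that span. A small median move, -0.3 kcal/mol: the allowance is what to mind; the barrier at B3LYP-D3(BJ)/def2-SVP of a next step computed alike is estimated by its barrier at B3LYP/def2-SVP with the class's median added, give or take 0.5 kcal/mol: eight of ten or more of the counted steps lay inside. With nothing added this step's barriers at B3LYP/def2-SVP and at B3LYP-D3(BJ)/def2-SVP lie 0.4 kcal/mol apart; once the median is added the distance is 0.1 kcal/mol (the sum: 19.4 kcal/mol): within the allowance. The 31 steps counted include this step.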